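A: Take `C[C:3](=O)[NH:6][CH:1]=[CH2:9]>>[H]/[N:6]=[CH:1]/[CH2:9][C:3](C)=O`. C3-C9 has to form and N6-C3 has to break.

B: And the other two bonds that change?

A: N6-C1 rises to a double bond, and C1-C9 drops to a single bond. C3 carries its methyl group and its oxygen away from N6 and ends up on C9, the terminal carbon of the vinyl group. N6 keeps its hydrogen.

B: What does the saddle point look like?

A: There the reacting atoms C3, N6, C1 and C9 form a ring of four atoms. The saddle point and the minima on both sides were optimised at B3LYP-D3(BJ)/def2-SVP in the gas phase. Every other level is a single point on those geometries.

B: So two things are open. How high does this saddle point lie above the reactant, and how far does that number differ from level to level?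

A: Let me fix the convention before any energy: unless something else is named, an energy here is an electronic energy at B3LYP-D3(BJ)/def2-SVP in the gas phase, and a barrier is counted from the minimum at the reactant end of the path.

B: Give me the shifts before the barriers. What happens at B3LYP/def2-SVP?

A: Set against B3LYP-D3(BJ)/def2-SVP, B3LYP/def2-SVP//B3LYP-D3(BJ)/def2-SVP moves the barrier, counted from the minimum at the reactant end of the path, by 0.0 kcal/mol, which counts as about the same, both in electronic energy in the gas phase.

B: And at M06-2X/def2-TZVP, where both the name of the method and the basis set are different?

A: Set against B3LYP-D3(BJ)/def2-SVP, M06-2X/def2-TZVP//B3LYP-D3(BJ)/def2-SVP moves the barrier, counted from the minimum at the reactant end of the path, by 0.5 kcal/mol, which counts as about the same, both in electronic energy in the gas phase.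

B: Then the last one.

A: Set against B3LYP-D3(BJ)/def2-SVP, ωB97M-V/def2-TZVP//B3LYP-D3(BJ)/def2-SVP lowers the barrier, counted from the minimum at the reactant end of the path, by 1.3 kcal/mol, both in electronic energy in the gas phase.

B: Now the barriers themselves, in the same order.

A: With the saddle point and the minima on both sides kept as optimised at B3LYP-D3(BJ)/def2-SVP, the barrier in electronic energy above the minimum at the reactant end of the path in the gas phase comes to 57.5 kcal/mol at B3LYP-D3(BJ)/def2-SVP, 57.5 kcal/mol at B3LYP/def2-SVP, 57.9 kcal/mol at M06-2X/def2-TZVP and 56.1 kcal/mol at ωB97M-V/def2-TZVP.

B: That leaves the two ends of the path. How far apart do the minima lie?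

A: At the level of the geometries, the calculation has an 11.3 kcal/mol reaction energy in electronic energy between the minima at the two ends of the path at B3LYP-D3(BJ)/def2-SVP in the gas phase.

B: And the single points, taken in the same order as before?

A: The list opens with an 11.2 kcal/mol reaction energy in electronic energy between the minima at the two ends of the path at B3LYP/def2-SVP//B3LYP-D3(BJ)/def2-SVP in the gas phase. Next comes a 9.6 kcal/mol reaction energy in electronic energy between the minima at the two ends of the path at M06-2X/def2-TZVP//B3LYP-D3(BJ)/def2-SVP in the gas phase. The last entry is a 7.7 kcal/mol reaction energy in electronic energy between the minima at the two ends of the path at ωB97M-V/def2-TZVP//B3LYP-D3(BJ)/def2-SVP in the gas phase.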